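Notes to self on one saddle point, with the reaction as drawn: `C[N-:5][N+:4]#[C:3]C(F)(F)F.COC[C:2]#[N:6]>>COC[c:2]1[n:5](C)[n:4][c:3](C(F)(F)F)[n:6]1`. Bonds to make: C3-N6 forms and N5-C2 forms, and nothing breaks outright in the drawing. C3-N4 is drawn triple in the left partner, N6-C2 triple in the right one, and both appear as ring bonds in the product. That product ring has five atoms: C2, N5, N4, C3 and N6. The methyl group stands on N5, the trifluoromethyl group on C3 and the methoxymethyl group on C2. As drawn, from left to right, this step is a 1,3-dipolar cycloaddition of a nitrile imine to a nitrile.

Open questions for this step: how high is the barrier, and how many numbers can go by that name for one and the same saddle point? What happens to the number as I walk through the kinds of energy?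

Convention for these notes: barriers are counted from the complex of the two partners; unless something else is named they are given in electronic energy, in the gas phase, at ωB97M-V/def2-TZVP//B3LYP-D3(BJ)/def2-SVP. The calculation gives the step a barrier in electronic energy above the complex of the two partners at ωB97M-V/def2-TZVP//B3LYP-D3(BJ)/def2-SVP in the gas phase that comes to 13.0 kcal/mol.

Now the walk, one kind at a time. With the vibrational ground state counted, the step has a barrier in electronic energy with zero-point energy above the complex of the two partners at ωB97M-V/def2-TZVP//B3LYP-D3(BJ)/def2-SVP in the gas phase that comes to 12.9 kcal/mol. Next comes a barrier in enthalpy above the complex of the two partners at ωB97M-V/def2-TZVP//B3LYP-D3(BJ)/def2-SVP in the gas phase that comes to 12.0 kcal/mol. Then the saddle point carries a barrier in free energy (harmonic, 1 atm) above the complex of the two partners at ωB97M-V/def2-TZVP//B3LYP-D3(BJ)/def2-SVP in the gas phase that comes to 14.5 kcal/mol. Seen as a shift, going from electronic energy to free energy (harmonic, 1 atm) at B3LYP-D3(BJ)/def2-SVP in the gas phase raises the barrier, counted from the complex of the two partners, by 1.5 kcal/mol.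

Reminder on low modes: the treatment after Grimme gives each vibration an entropy between that of a harmonic oscillator and that of a free rotor, closer to the rotor the softer the vibration, while zero-point energy and enthalpy stay harmonic. With that treatment, the step shows a barrier in free energy (low modes after Grimme, 1 atm) above the complex of the two partners at ωB97M-V/def2-TZVP//B3LYP-D3(BJ)/def2-SVP in the gas phase that comes to 13.9 kcal/mol.

Last rung, the standard state. The harmonic treatment now gives a barrier in free energy (harmonic, 1 M) above the complex of the two partners at ωB97M-V/def2-TZVP//B3LYP-D3(BJ)/def2-SVP in the gas phase that comes to 14.5 kcal/mol. The treatment after Grimme gives a barrier in free energy (low modes after Grimme, 1 M) above the complex of the two partners at ωB97M-V/def2-TZVP//B3LYP-D3(BJ)/def2-SVP in the gas phase that comes to 13.9 kcal/mol.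

Where does the step lead, once the ring is closed? The step has a -81.4 kcal/mol reaction energy in electronic energy between the minima at the two ends of the path at B3LYP-D3(BJ)/def2-SVP in the gas phase. The path shows a -85.9 kcal/mol reaction energy in electronic energy between the minima at the two ends of the path at ωB97M-V/def2-TZVP//B3LYP-D3(BJ)/def2-SVP in the gas phase.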